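`C=[C:8](C)/[C:1](O)=[N:4]\[C:6](C)=O`

A: The single change sits on C1: a hydroxy group in `C=[C:8](C)/[C:1](O)=[N:4]\[C:6](C)=O`, an amino group in `C=[C:8](C)/[C:1](N)=[N:4]\[C:6](C)=O`. All other atoms are the same in both reactants.

B: Where is C1 relative to the reacting atoms?

A: It is one of them. The drawn reaction of the hydroxy member is `C=[C:8](C)/[C:1](O)=[N:4]\[C:6](C)=O>>C=[C:8](C)[C:6](C)=O.O[C:1]#[N:4]`. C1-C8 breaks, C6-N4 breaks, and C6-C8 forms. The reacting atoms C1, N4, C6 and C8 form a ring of four atoms at the saddle point. The varied group leaves with C1 in the nitrile product, `N#CO` or `N#CN`, and `C=C(C)C(C)=O` is common to both.

B: What does the exchange do to the barrier? Which of the three bonds responds at the saddle point?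

A: For the energies, barriers are counted from the reactant as the data set optimised it on its own; unless something else is named they are given in electronic energy, in the gas phase, at B3LYP-D3/TZVP. The energies are the RGD1 data set's own, at B3LYP-D3/TZVP; the set assigned each saddle point to its reaction with a trained classifier and reports no path followed from any of them at a DFT level; bond orders and charges are ours, at B3LYP-D3(BJ)/def2-SVP on the data set's geometries. The calculation finds that from the amino member to the hydroxy member the barrier in electronic energy at B3LYP-D3/TZVP in the gas phase (above the reactant as the data set optimised it on its own) goes up by 2.6 kcal/mol, from 89.3 kcal/mol to 91.9 kcal/mol.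

B: C1 carries the group. The bond to ask about next is C1-C8.

A: In the optimised saddle points, C1-C8 at the transition state of the amino member, 1.95 Å, is longer than that bond at the transition state of the hydroxy member, 1.69 Å.

B: And the other breaking bond, at N4, the neighbour of C1?

A: Here C6-N4 at the transition state of the amino member, 1.80 Å, is shorter than that bond at the transition state of the hydroxy member, 1.91 Å.

B: Then the new bond.

A: Computed, C6-C8 at the transition state of the hydroxy member, 1.79 Å, is shorter than that bond at the transition state of the amino member, 1.87 Å.

B: How do the two bonds at C8 compare within each member?

A: For the hydroxy group, C1-C8 at the transition state of the hydroxy member, 1.69 Å, is shorter than C6-C8, 1.79 Å. For the amino group, C6-C8 at the transition state of the amino member, 1.87 Å, is shorter than C1-C8, 1.95 Å.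

B: How far have the bonds changed?

A: A word on the measure: bond orders are Wiberg bond orders in the IAO basis, at B3LYP-D3(BJ)/def2-SVP on the data set's geometries. On that measure, the mean share of their change in bond order that the three forming and breaking bonds have made at the transition state of the amino member, 56%, and that at the transition state of the hydroxy member, 52%, are about the same, and the transition state is central in both members.

B: Which bonds of the hydroxy member can be told apart?

A: There, at the transition state of the hydroxy member, C1-C8 is less advanced than C6-N4, while at the transition state of the hydroxy member, C6-N4 and C6-C8 are about equally far along.

B: How evenly do the bonds change?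

A: On evenness, the synchronicity at the transition state of the hydroxy member, 0.87, is smaller than that at the transition state of the amino member, 0.96.

B: Where does each step come out in energy?

A: On the product side, the reaction energy in electronic energy at B3LYP-D3/TZVP in the gas phase (between the molecules of the two sides, each as the data set optimised it on its own) for the hydroxy member, 30.4 kcal/mol, is higher than that for the amino member, 22.2 kcal/mol.

B: Does the C1-C8 distance at the transition state go along with the barrier here?

A: In this pair the lower barrier in electronic energy at B3LYP-D3/TZVP in the gas phase goes with the longer C1-C8 distance at the transition state.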